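Student: In `C[C:3](C)=[N:4][CH2:7][N:2](C)C>>C[C:3](C)([N:4]=[CH2:7])[N:2](C)C`, where along the path does the dimethylamino group let go of one carbon and take hold of the other, and how high is the climb?

Tutor: Start with what the drawing shows. The reactant `C[C:3](C)=[N:4][CH2:7][N:2](C)C` has a carbon-nitrogen double bond between C3 and N4. C3 carries two methyl groups. N4 is joined on its other side to the methylene carbon C7, and C7 carries the dimethylamino nitrogen N2. In the product `[CH2:7]=[N:4][C:3](C)(C)[N:2](C)C` the amine nitrogen sits on C3, next to the two methyl groups, and C7 has become a terminal methylene doubly bonded to N4. Reading the two drawings against each other, N2-C3 forms and C7-N2 breaks. C3-N4 drops to a single bond, and C7-N4 rises to a double bond. The reacting atoms N2, C3, N4 and C7 close a ring of four atoms at the transition state.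

Someone who saw only these structures made a forecast. The forecaster reasoned that the reactant is the better arrangement, since its double bond sits on the carbon with two methyl groups. The forecaster concluded that the step should cost energy and that the transition state should therefore lie late. On timing, the forecaster argued that the cleavage at C7 would run ahead, because N4 could support the developing iminium character with its lone pair. It reasoned that C3 would accept the amine only once the leaving bond had loosened. The forecaster thought the four-membered bridge and the lack of a medium to steady any charge separation should make the barrier a high one, and it named a value. The forecaster also expected the bond changes to be coupled through the single transition state, so that the path would pass without a pause.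

Now walk the path. Two conventions come before anything else: energies are given in electronic energy at B3LYP-D3(BJ)/def2-SVP in the gas phase, unless something else is named, and a barrier is counted from the minimum at the reactant end of the path; and by bond order is meant the Wiberg bond order in the IAO basis, by charge the IAO charge.

Look at where N2 stands between its two carbons at the start of the stretch. There, 2% into the stretch of the path in which the bonds change, the electronic energy at B3LYP-D3(BJ)/def2-SVP in the gas phase stands at 40.5 kcal/mol above the minimum at the reactant end of the path; N2-C3 is 2.26 Å long (bond order 0.09), C7-N2 is 1.50 Å long (0.96).

The next thing to watch is the same pair of distances at the top of the profile. At that place, 59% into that stretch the energy stands at 58.7 kcal/mol; N2-C3 is 1.66 Å long (bond order 0.77), C7-N2 is 1.73 Å long (0.67).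

That point is the saddle point itself, and the climb to it is a barrier in electronic energy above the minimum at the reactant end of the path at B3LYP-D3(BJ)/def2-SVP in the gas phase that comes to 58.7 kcal/mol. A single-point refinement on the same geometry yields a barrier in electronic energy above the minimum at the reactant end of the path at ωB97M-V/def2-TZVP//B3LYP-D3(BJ)/def2-SVP in the gas phase that comes to 55.8 kcal/mol.

You asked which bond moves when, so compare their positions on the stretch. The calculation finds that N2-C3 is half changed at 36% of the stretch of the path in which the bonds change, while C7-N2 is half changed at 68% of that stretch.

With the path walked, each point of the forecast can be set against it. On the height of the climb, the blind forecast of 36.0 kcal/mol for the barrier in electronic energy above the minimum at the reactant end of the path at B3LYP-D3(BJ)/def2-SVP in the gas phase came out 22.7 kcal/mol too low. Turning to the sequence of the two bonds to N2: the blind forecast that C7-N2 would change before N2-C3 along the path does not hold: along the path N2-C3 changes before C7-N2. The forecast that the transition state would be late does not hold: judged by how far the bond changes have come, the transition state is central. And for the way the path is divided, the forecast that the path would run in one stage holds: along the path the bonds change in one stage.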